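`[N-:2]=[N+:7]=[O:3].CC(=O)[C:1]1=[CH:9]CCCC1`

Question: which bonds change when nitrous oxide meets the cyclohexene drawn below, and what is to be said of the barrier of this step and of a further reaction of its class?

The bonds change in a ring of five reacting atoms at the saddle point, N2, N7, O3, C9 and C1, in this reaction: `[N-:2]=[N+:7]=[O:3].CC(=O)[C:1]1=[CH:9]CCCC1>>CC(=O)[C@:1]12CCCC[C@H:9]1[O:3][N:7]=[N:2]2`. The step drawn here, read from left to right, is a 1,3-dipolar cycloaddition of nitrous oxide to an alkene.

The first molecule, `[N-:2]=[N+:7]=[O:3]`, is a chain of three atoms: N2 at one end, N7 in the middle and O3 at the other end. Double bonds join N2 to N7 and N7 to O3. As drawn, N2 carries a formal negative charge, N7 a formal positive charge and O3 none.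

The second molecule, `CC(=O)[C:1]1=[CH:9]CCCC1`, is a six-membered carbocycle with one ring double bond, between C1 and C9. The other four ring atoms are methylene groups. C1 carries an acetyl group and no hydrogen, and the carbonyl carbon of that group is bonded directly to C1. C9 carries one hydrogen.

Two bonds form. O3-C9 forms between the oxygen end of nitrous oxide and the hydrogen-bearing ring carbon, and N2-C1 forms between the nitrogen end and the acetyl-bearing ring carbon. O3-N7 drops to a single bond, and C9-C1 drops to a single bond. N2 and N7 are drawn with a double bond between them on both sides of the arrow.

The product, `CC(=O)[C@:1]12CCCC[C@H:9]1[O:3][N:7]=[N:2]2`, holds a new ring through O3, N7, N2, C1 and C9, fused to the carbocycle along C9-C1. C1 now bears the acetyl group and N2, C9 bears its hydrogen and O3, and both are stereocentres as drawn. The product carries no formal charge.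

In this class two molecules meet at the saddle point; level, geometries and harmonic frequencies: B3LYP-D3(BJ)/def2-SVP; ideal gases, 298.15 K, 1 atm each; barriers count from the separated molecules. From electronic to Gibbs free energy a barrier adds three changes: zero-point energy, thermal enthalpy, and entropy times minus the temperature. The barrier goes from 24.9 kcal/mol in electronic energy to 37.2 kcal/mol in free energy: by +12.3 kcal/mol. The entropy term alone comes to +12.2 kcal/mol: at the saddle point two molecules move as one unit, and free motion has turned into vibration. 76 reactions of the class are counted: their median correction is +12.0 kcal/mol, and four of five run from +11.7 kcal/mol to +12.3 kcal/mol; here it lies at the upper end of that range. What to try on a further reaction of the class: add 12.0 kcal/mol, allow a margin of 0.3 kcal/mol; at least four cases in five stayed inside that. This reaction's own sum, 36.9 kcal/mol, misses the computed 37.2 kcal/mol by 0.3 kcal/mol: inside the margin.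

How often such an estimate holds was counted on some computed cases of the class; for further cases it may hold less often.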